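Let us start with what is on the board: `CO[C@H]1[C@H]([N+](=O)[O-])[C@@H:8]2[CH:7]=[CH:1][C@H:4]1[N:3]=[N:9]2>>CO[C@H]1[C@H]([N+](=O)[O-])[CH:8]=[CH:7][CH:1]=[CH:4]1.[N:3]#[N:9]`. The methoxy group sits on the carbon next to C4, and the nitro group sits on the carbon next to C8. C4 and C8 carry the azo bridge, N3=N9 in the drawing, and the alkene bridge C1=C7 links them a second way. The bonds that must break are C4-N3 and N9-C8. The step drawn here, read from left to right, is a retro-Diels-Alder loss of dinitrogen from the bridged adduct of an azine and an alkene or allene.

What would we say from the structures alone? The forecaster reasoned that the strong triple bond of dinitrogen would make this step easy. It assumed that the two carbon-nitrogen bonds would weaken in concert. The forecaster judged the methoxy and nitro groups to be spectators. The forecaster expected the reaction to release a great deal of energy. It reasoned that the new triple bond and the extra conjugated double bond would repay what is lost.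

Now we need a convention: unless the sentence names something else, read every energy as electronic energy at ωB97M-V/def2-TZVP on geometries from B3LYP-D3(BJ)/def2-SVP in the gas phase and every barrier as measured from the reactant at its lowest located minimum. Between reactant and saddle point the calculation finds a barrier that comes to 8.3 kcal/mol in electronic energy above the reactant at its lowest located minimum at ωB97M-V/def2-TZVP//B3LYP-D3(BJ)/def2-SVP in the gas phase. The blind forecast of 21.0 kcal/mol for the barrier in electronic energy above the reactant at its lowest located minimum at ωB97M-V/def2-TZVP//B3LYP-D3(BJ)/def2-SVP in the gas phase proved 12.7 kcal/mol too high.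

Let us walk through the kinds of energy. With the zero-point term we write a barrier that comes to 6.6 kcal/mol in electronic energy with zero-point energy above the reactant at its lowest located minimum at ωB97M-V/def2-TZVP//B3LYP-D3(BJ)/def2-SVP in the gas phase. The enthalpy of activation is the enthalpy of the saddle point minus that of the reactant, thermal and zero-point terms included. For that kind we write a barrier that comes to 6.8 kcal/mol in enthalpy above the reactant at its lowest located minimum at ωB97M-V/def2-TZVP//B3LYP-D3(BJ)/def2-SVP in the gas phase. Free energy brings a barrier that comes to 6.7 kcal/mol in free energy (harmonic, 1 atm) above the reactant at its lowest located minimum at ωB97M-V/def2-TZVP//B3LYP-D3(BJ)/def2-SVP in the gas phase. Treating the low modes separately, we reach a barrier that comes to 6.5 kcal/mol in free energy (low modes after Grimme, 1 atm) above the reactant at its lowest located minimum at ωB97M-V/def2-TZVP//B3LYP-D3(BJ)/def2-SVP in the gas phase.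

Next we keep the structures and swap the method: on the geometries optimised at B3LYP-D3(BJ)/def2-SVP, the saddle point's and those of the minima on both sides, the barrier in electronic energy above the reactant at its lowest located minimum in the gas phase comes to 5.1 kcal/mol at B3LYP-D3(BJ)/def2-SVP, 4.5 kcal/mol at B3LYP/6-31G(d), 3.8 kcal/mol at B3LYP-D3(BJ)/def2-TZVP, 8.6 kcal/mol at PBE0-D3(BJ)/def2-SVP and 8.3 kcal/mol at ωB97M-V/def2-TZVP.

Continuum solvent comes last. Here, at B3LYP-D3(BJ)/def2-SVP, in electronic energy, the SMD (solvation model based on density) continuum model of acetonitrile in place of the gas phase raises the barrier, counted from the reactant at its lowest located minimum, by 1.5 kcal/mol.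

Where does the step lead? The path closes with a reaction energy of -40.3 kcal/mol in electronic energy between the minima at the two ends of the path at ωB97M-V/def2-TZVP//B3LYP-D3(BJ)/def2-SVP in the gas phase. The blind forecast of -47.0 kcal/mol for the reaction energy in electronic energy between the separate, relaxed molecules of the two sides at ωB97M-V/def2-TZVP//B3LYP-D3(BJ)/def2-SVP in the gas phase proved 7.7 kcal/mol too low.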